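What becomes of this selenium compound, and which bonds change on the way? Start with what sits on the reacting atoms in the reaction as drawn: `C[Si](C)(C)C[CH2:7][CH2:9][Se@:6](C)=[O:4]>>C[Se:6][OH:4].C[Si](C)(C)C[CH:7]=[CH2:9]`. The step drawn here, read from left to right, is a selenoxide syn elimination.

The reactant, `C[Se@:6](=[O:4])[CH2:9][CH2:7]C[Si](C)(C)C`, is a single open-chain molecule. Se6 is its selenium atom, and it carries three groups: a methyl group, the oxygen O4 through a double bond, and the carbon C9. The drawing marks Se6 as a stereocentre. C9 is a methylene carbon bonded to Se6 and to C7. C7 is the next methylene carbon along the chain, and H7 is one of its two hydrogens. Beyond C7 stands one further methylene carbon, and that carbon bears the trimethylsilyl group, a silicon atom with three methyl groups. The silicon is bonded to neither C7 nor C9; that methylene carbon stands between it and C7.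

Now look at the atoms that have to meet. O4 and H7 share no bond in the reactant, and the chain that links them runs through Se6, C9 and C7. In this one step, the H7-C7 bond breaks and the H7-O4 bond forms. The C9-Se6 bond breaks as well, and this separates the selenium fragment from the carbon chain. The C7-C9 bond rises to a double bond.

Two molecules stand on the right. In `C[Se:6][OH:4]`, O4 now bears the former H7 and is singly bonded to Se6, which keeps its methyl group. In `[CH2:9]=[CH:7]C[Si](C)(C)C`, C9 is a terminal methylene end, and C7 bears one hydrogen and the methylene carbon that carries the trimethylsilyl group.

Counted from the reactant at its lowest located minimum; in this class one molecule passes through the saddle point; all at B3LYP-D3(BJ)/def2-SVP, geometries and harmonic frequencies too, as an ideal gas at 298.15 K and 1 atm. A Gibbs free energy of activation adds to the electronic barrier the changes in zero-point energy, thermal enthalpy and, times minus the temperature, entropy. A correction of -3.7 kcal/mol leads from 18.7 kcal/mol in electronic energy to 15.0 kcal/mol in free energy. Four in five of 69 counted reactions of the class show a correction from -4.3 kcal/mol to -3.0 kcal/mol, median -3.6 kcal/mol; here it lies inside that range. What to try on a further reaction of the class: take off 3.6 kcal/mol, allow a margin of 0.7 kcal/mol; at least four cases in five stayed inside that. 18.7 kcal/mol less 3.6 kcal/mol leaves 15.1 kcal/mol; computed: 15.0 kcal/mol; the gap, 0.1 kcal/mol, lies inside the margin.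

How often such an estimate holds was counted on some computed cases of the class; for further cases it may hold less often.

This step's electronic barrier is better taken from ωB97M-V/def2-TZVP, which on the same geometries gives 27.5 kcal/mol.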